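Start with what stands on the reacting atoms, and with nothing else: `C[C:3]#[N+:4][N-:1]/[C:9](C)=[N:7]/c1cc(F)cc(F)c1>>C[c:3]1[n:4][n:1][c:9](C)[n:7]1-c1cc(F)cc(F)c1`. C3 carries a methyl group, C9 carries the second methyl group, and N7 carries a phenyl ring with two fluorine atoms. N4 bears the formal positive charge and N1 the formal negative charge. The step drawn here, read from left to right, is a ring closure of an N-imidoyl nitrile imine to a 4H-1,2,4-triazole. One new bond is drawn, C3-N7, and it closes a five-membered ring. C9-N7 drops to a single bond and N1-C9 rises to a double bond, while C3-N4, drawn triple on the left, ends up as a double bond inside the ring.

Before any energy can be trusted, a sceptic has to ask what it stands on. Here the saddle point and the minima on both sides were optimised at B3LYP-D3(BJ)/def2-SVP, and every other level is a single point on those geometries. How high is the barrier at the level of the geometry, what do the single points give for this same saddle point, and how far apart do those numbers lie?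

First the convention: barriers are counted from the reactant at its lowest located minimum; unless something else is named they are given in electronic energy, in the gas phase, at B3LYP-D3(BJ)/def2-SVP. The starting figure is a barrier in electronic energy above the reactant at its lowest located minimum at B3LYP-D3(BJ)/def2-SVP in the gas phase that comes to 5.4 kcal/mol. A first single point on those structures returns a barrier in electronic energy above the reactant at its lowest located minimum at B3LYP/6-31G(d)//B3LYP-D3(BJ)/def2-SVP in the gas phase that comes to 5.7 kcal/mol. The second single point returns a barrier in electronic energy above the reactant at its lowest located minimum at M06-2X/def2-TZVP//B3LYP-D3(BJ)/def2-SVP in the gas phase that comes to 6.6 kcal/mol.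

How much energy lies between the two ends of the step? The calculation puts it at a reaction energy of -49.0 kcal/mol in electronic energy between the separate, relaxed molecules of the two sides at B3LYP-D3(BJ)/def2-SVP in the gas phase. The first single point on the same minima brings a reaction energy of -48.9 kcal/mol in electronic energy between the separate, relaxed molecules of the two sides at B3LYP/6-31G(d)//B3LYP-D3(BJ)/def2-SVP in the gas phase. The second brings a reaction energy of -51.9 kcal/mol in electronic energy between the separate, relaxed molecules of the two sides at M06-2X/def2-TZVP//B3LYP-D3(BJ)/def2-SVP in the gas phase.

That leaves the last question, asked of the barrier alone: how large is each shift? In electronic energy in the gas phase, the change from B3LYP-D3(BJ)/def2-SVP to B3LYP/6-31G(d)//B3LYP-D3(BJ)/def2-SVP moves the barrier, counted from the reactant at its lowest located minimum, by 0.3 kcal/mol, which counts as about the same. For the second single point, in electronic energy in the gas phase, the change from B3LYP-D3(BJ)/def2-SVP to M06-2X/def2-TZVP//B3LYP-D3(BJ)/def2-SVP raises the barrier, counted from the reactant at its lowest located minimum, by 1.2 kcal/mol.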